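Look at the reactant with me, `[H]/N=[C:1](\[NH:4][C:2](=O)C(=O)O)[CH2:3]N`, and read the neighbours of the reacting atoms as drawn. C1 is the amidine carbon: it carries an imine nitrogen, the nitrogen N4 and the methylene carbon C3. C3 in turn bears a primary amino group. N4 has one hydrogen and links C1 to the carbonyl carbon C2. C2 holds its own oxygen and, next to it, a carboxylic acid group. So you have a chain C3, C1, N4, C2 in which the two end atoms are unbonded at the start.

What has to happen to reach the products `N[CH2:3][C:2](=O)C(=O)O` and `N=[C:1]=[NH:4]`? The bond C3-C2 forms, so the aminomethyl group ends up on the carbonyl carbon. The bond C3-C1 breaks, and the bond N4-C2 breaks. The bond N4-C1 rises to a double bond, and C1 leaves with its two nitrogens as the small fragment. At the saddle point the reacting atoms form a ring of four atoms: C1, C3, C2 and N4.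

Where do the structures come from? The saddle point and the minima on both sides of it were optimised at B3LYP-D3(BJ)/def2-SVP in the gas phase; every other level enters as a single point on those structures. That leaves you with two questions. How does the barrier of this one step differ when you go from the geometry's own level to each of the others? And how high is it at each of them?

Before any energy, one convention: unless something else is named, an energy here is an electronic energy at B3LYP-D3(BJ)/def2-SVP in the gas phase, and a barrier is counted from the minimum at the reactant end of the path.

Take the shifts in turn, starting with the level that keeps the basis set of the geometry. Set against B3LYP-D3(BJ)/def2-SVP, B3LYP/def2-SVP//B3LYP-D3(BJ)/def2-SVP raises the barrier, counted from the minimum at the reactant end of the path, by 1.7 kcal/mol, both in electronic energy in the gas phase. Next comes the second level. Set against B3LYP-D3(BJ)/def2-SVP, M06-2X/def2-TZVP//B3LYP-D3(BJ)/def2-SVP raises the barrier, counted from the minimum at the reactant end of the path, by 4.9 kcal/mol, both in electronic energy in the gas phase. And the third? Set against B3LYP-D3(BJ)/def2-SVP, ωB97M-V/def2-TZVP//B3LYP-D3(BJ)/def2-SVP raises the barrier, counted from the minimum at the reactant end of the path, by 7.0 kcal/mol, both in electronic energy in the gas phase.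

Now the barriers themselves, in the same order of levels. For this four-atom exchange the calculation finds that, keeping the structures of the saddle point and of the minima on both sides as B3LYP-D3(BJ)/def2-SVP gave them, the barrier in electronic energy above the minimum at the reactant end of the path in the gas phase is 81.6 kcal/mol at B3LYP-D3(BJ)/def2-SVP, 83.3 kcal/mol at B3LYP/def2-SVP, 86.5 kcal/mol at M06-2X/def2-TZVP and 88.6 kcal/mol at ωB97M-V/def2-TZVP.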